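Start at the reactant end of the path, with every bond still as drawn on the left of this equation: `[BH3-:1][NH3+:9].FC(F)C[CH:6]=[O:8]>>[BH2:1][NH2:9].FC(F)C[CH2:6][OH:8]`. The step drawn here, read from left to right, is a transfer of two hydrogens from an amine borane to a carbonyl group.

The molecule that gives up the hydrogens is `[BH3-:1][NH3+:9]`, ammonia borane. Boron B1 and nitrogen N9 are joined by a single bond, and the drawing puts a formal negative charge on B1 and a formal positive charge on N9. B1 carries three hydrogens, and H1 is one of them. N9 also carries three hydrogens, and H9 is one of them. Neither atom bears a carbon group.

The molecule that takes the hydrogens up is the aldehyde `FC(F)C[CH:6]=[O:8]`. Its reacting atoms are C6 and O8, joined by a double bond. C6 carries one hydrogen of its own and a methylene group. That methylene is bonded in turn to a carbon bearing two fluorines and one hydrogen, which places a difluoromethyl group one carbon away from C6. O8 carries nothing else. The fluorines sit on none of the reacting atoms.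

Now track the atoms. H9 leaves nitrogen and ends up on oxygen: H9-N9 breaks and H9-O8 forms. H1 leaves boron and ends up on carbon: B1-H1 breaks and H1-C6 forms. That makes two bonds that form and two that break, all four of them bonds to hydrogen. With a new atom on each of its ends, C6-O8 drops to a single bond. The link between B1 and N9 is drawn single on both sides of the equation.

At the product end stand `[BH2:1][NH2:9]`, aminoborane, and `FC(F)C[CH2:6][OH:8]`, a primary alcohol. In aminoborane B1 and N9 each keep two hydrogens, and the drawing shows neither atom with a formal charge. In the alcohol C6 carries two hydrogens, the former H1 and the one it started with, and stays joined to the same methylene group. O8 now carries the former H9. The difluoromethyl group comes through as it went in. Every atom on the left of the equation is found again on the right.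

Counted from the complex of the two partners, the energies are electronic, at B3LYP-D3(BJ)/def2-SVP in the gas phase; how far a bond has come is measured by the share made of its change in Wiberg bond order from end to end of the path. The barrier comes to 9.5 kcal/mol, the reaction energy to -17.8 kcal/mol. The saddle point has H9-O8 at 1.39 Å (bond order 0.27), H1-C6 at 1.42 Å (bond order 0.39), H9-N9 at 1.13 Å (bond order 0.63) and B1-H1 at 1.35 Å (bond order 0.55). There the four forming and breaking bonds have come 35% of their way on the mean; in its class, 97 steps computed alike, the median is 38% and eight of ten lie between 35% and 41%: this step lies at the lower edge of that span, within a point of its end. Of these steps the half with a reaction energy of -15.3 kcal/mol or under has its saddle points at a median of 38%, the other half at 39%: within a point of each other: in this class the two halves do not part; this step is of the more downhill half. Beside two other classes computed alike, from the most downhill on, each with its median reaction energy and the median of how far the bonds have come at its saddle points: 57 steps of the kind a 1,3-dipolar cycloaddition of an azomethine imine to an alkyne: -58.7 kcal/mol, 24%; this step's own class, 97 steps: -15.3 kcal/mol, 38%; 143 steps of the kind a [2+2] cycloreversion of a beta-lactone to a ketene and a carbonyl compound: +25.4 kcal/mol, 62%. In this step's class the bonds have come within 3 points of the class's median in eight of ten or more of the steps: so much to allow for on a next step of the class.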